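Which bonds change between the labelled atoms of `[CH:2]#[N+:5][NH-:3].c1cncc([C:9]#[CH:6])c1>>c1cncc(-[c:9]2[nH:3][n:5][cH:2][cH:6]2)c1`, and how high is the barrier of this step?

In `[CH:2]#[N+:5][NH-:3]`, C2 carries one hydrogen and is triply bonded to N5, which bears the formal positive charge; N3, at the other end of the chain, carries one hydrogen and the formal negative charge. Neither end of this chain has a substituent beyond its hydrogen. In `c1cncc([C:9]#[CH:6])c1`, a pyridine ring sits on C9, joined through a ring carbon that is one atom removed from the ring nitrogen, and C6 is the terminal alkyne carbon with its one hydrogen.

The step drawn here, read from left to right, is a 1,3-dipolar cycloaddition of a nitrile imine to an alkyne.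

The three-atom chain C2, N5, N3 meets the two alkyne carbons end to end. Two bonds form. C2-C6 joins the carbon end of the chain to the terminal alkyne carbon, and N3-C9 joins the nitrogen end to the alkyne carbon that carries the pyridine ring. The orientation drawn therefore puts the hydrogen-bearing nitrogen next to the pyridine-bearing carbon. At the saddle point the reacting atoms form a ring of five atoms: C2, C6, C9, N3 and N5. No hydrogen moves between atoms in this step, and every atom of both reactants stays in the product. C2-N5 and C6-C9 are both triple bonds as drawn on the left, and both stand as bonds of the new ring on the right.

What is new in `c1cncc(-[c:9]2[cH:6][cH:2][n:5][nH:3]2)c1` is a pyrazole ring, closed by the two new bonds and free of formal charges. In it C9 bears the pyridine ring, N3 bears its hydrogen, C2 and C6 bear theirs, and N5 bears none.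

Both barriers are electronic energies in the gas phase, counted from the separated molecules, on geometries from B3LYP-D3(BJ)/def2-SVP.

At B3LYP/def2-SVP this step's barrier is 9.9 kcal/mol, at B3LYP-D3(BJ)/def2-SVP 4.9 kcal/mol: a move by -5.0 kcal/mol.

The class's own record, 103 steps computed alike: a median move of -5.8 kcal/mol, eight of ten from -7.5 kcal/mol to -4.8 kcal/mol: this step lies inside that span.

For a next step of this class computed alike: add the class's median to the barrier at B3LYP/def2-SVP and allow for 1.7 kcal/mol: in eight of ten or more of these steps the sum lay that near the barrier at B3LYP-D3(BJ)/def2-SVP.

This step's own sum, 4.1 kcal/mol, misses its barrier at B3LYP-D3(BJ)/def2-SVP by 0.8 kcal/mol: within the allowance; with nothing added the two barriers lie 5.0 kcal/mol apart; this step is itself among the 103 steps counted.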